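`C[C:1]#[N+:3][CH-:9]/[C:6](C)=[C:4](/c1ccc(F)cc1)[CH3:7]`

Where does H7 stand at the top of this path: how far from C7, how far from C1? We write the step on the board: `C[C:1]#[N+:3][CH-:9]/[C:6](C)=[C:4](/c1ccc(F)cc1)[CH3:7]>>C/[CH:1]=[N:3]/[CH:9]=[C:6](/C)[C:4](c1ccc(F)cc1)=[CH2:7]`. The step drawn here, read from left to right, is a [1,6] shift of hydrogen from a methyl group, cis to the dipole on the far carbon of the vinyl group, to the nitrile carbon of a C-vinyl nitrile ylide, giving a 2-azatriene.

Let us read the left side along the chain. C1 carries a methyl group and is triply bonded to N3. N3 bears the formal positive charge and C9 the formal negative one. C9 is joined to C6, which carries a methyl group and is double-bonded to C4. C4 bears the fluorophenyl group and the methyl carbon C7, and C7 holds H7. On the right, the former H7 is bonded to C1. We count one bond that forms, H7-C1, and one that breaks, H7-C7. In the same step, C7-C4 rises to a double bond, C4-C6 drops to a single bond, C6-C9 rises to a double bond and C1-N3 drops from a triple to a double bond.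

So we have questions for the saddle point. How long are the two bonds to H7 there, and how far has each changed? Bond orders are Wiberg bond orders in the IAO basis and charges are IAO charges, at B3LYP-D3(BJ)/def2-SVP. The transition state shows lengths of 1.45 Å for H7-C1 and 1.29 Å for H7-C7 at the transition state. For scale, the optimised end structures have H7-C7 measuring 1.11 Å at the reactant end of the path and H7-C1 measuring 1.11 Å at the product end of the path. At the saddle point we read H7-C1 with a bond order of 0.37 at the transition state and H7-C7 with a bond order of 0.56. H7-C1 has covered 40% of the way to its product bond order, and H7-C7 has covered 41% of the way to its product bond order. At the transition state, H7-C7 and H7-C1 are about equally far along. The transition state is central.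

What about the chain between C7 and C9? Here the calculation has C7-C4 with a bond order of 1.23 at the transition state, C4-C6 with a bond order of 1.44 and C6-C9 with a bond order of 1.31. Along the path the bonds change in one stage.

Does H7 change its charge on the way up? We compare H7 with a charge of 0.13 e at the reactant end of the path and H7 with a charge of 0.12 e at the transition state.

How high is the climb? What follows is electronic energy at ωB97M-V/def2-TZVP on geometries from B3LYP-D3(BJ)/def2-SVP in the gas phase, with each barrier counted from the minimum at the reactant end of the path, wherever nothing else is named. The calculation puts the step at a 12.6 kcal/mol barrier in electronic energy above the minimum at the reactant end of the path at ωB97M-V/def2-TZVP//B3LYP-D3(BJ)/def2-SVP in the gas phase.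

And where does the step end? The path closes with a reaction energy that comes to -26.6 kcal/mol in electronic energy between the minima at the two ends of the path at ωB97M-V/def2-TZVP//B3LYP-D3(BJ)/def2-SVP in the gas phase.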